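Notes to self on this one. At the reactant end of the path every bond is still as drawn on the left of this scheme: `N#C[C:5]1=[CH:9]C(=O)C=CC1=O.FC(F)(F)[C:7](=[O:1])[O:4][OH:8]>>N#C[C@@:5]12C(=O)C=CC(=O)[C@@H:9]1[O:8]2.FC(F)(F)[C:7]([OH:1])=[O:4]`. As drawn, from left to right, this step is an epoxidation of an alkene by a peracid (the Prilezhaev reaction).

Start with the alkene partner, `N#C[C:5]1=[CH:9]C(=O)C=CC1=O`. It is a quinone: a six-membered carbon ring with two carbonyl groups and two carbon-carbon double bonds in the ring. The double bond that reacts is C5-C9. C5 carries the cyano group and C9 carries one hydrogen. Each of these two atoms is also bonded to a ring carbonyl carbon, so every neighbour of the reacting pair is either a carbonyl carbon, the cyano carbon or that hydrogen. The other ring double bond joins two unlabelled carbons with one hydrogen each, and it is drawn unchanged on the right.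

Then the peracid, `FC(F)(F)[C:7](=[O:1])[O:4][OH:8]`, which is trifluoroperacetic acid. C7 carries the trifluoromethyl group, a double bond to O1 and a single bond to O4. O4 is joined to O8, and O8 carries H8. So O8-O4 is the peroxide link, and O8 is the outer oxygen of that link.

Now the changes, reading left to right. O8 goes over to the alkene carbons: C5-O8 and C9-O8 are the new bonds. O8-O4 breaks, and O8-H8 breaks as well. H8 ends up on O1, where H8-O1 forms. That makes three bonds formed and two broken. Three further bonds change order: C5-C9 drops to a single bond, O4-C7 rises to a double bond and C7-O1 drops to a single bond. All eight changes belong to the same step.

The right side has `N#C[C@@:5]12C(=O)C=CC(=O)[C@@H:9]1[O:8]2`, an epoxide: a three-membered ring of two carbons and one oxygen, fused to the six-membered ring. O8 is the ring oxygen there, bridging C5 and C9. The cyano group stays on C5 and the hydrogen stays on C9. The second product, `FC(F)(F)[C:7]([OH:1])=[O:4]`, is trifluoroacetic acid. C7 keeps its trifluoromethyl group, and O1 and O4 have traded roles: O4 is now the carbonyl oxygen, and O1 is the hydroxyl oxygen carrying the former H8.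

Energies are electronic, at B3LYP-D3(BJ)/def2-SVP in the gas phase, counted from the complex of the two partners; how far a bond has come means the share made of its change in Wiberg bond order between the path's two ends. The barrier comes to 25.2 kcal/mol, the reaction energy to -42.5 kcal/mol. The saddle point has C5-O8 at 2.22 Å (bond order 0.23), C9-O8 at 1.84 Å (bond order 0.45), H8-O1 at 1.63 Å (bond order 0.15), O8-H8 at 1.02 Å (bond order 0.70) and O8-O4 at 1.83 Å (bond order 0.50). At the saddle point the several forming and breaking bonds have come 30% of their way on the mean; its class, 120 steps computed alike, has a median of 28%, with eight of ten from 23% to 32%: this step lies inside that span. Cut in two at their median reaction energy, -52.6 kcal/mol, these steps part so: the more downhill half has its saddle points at a median of 27%, the other half at 29%: in this class the bonds have come less far at the saddle points of the more downhill steps; this step is of the less downhill half. From class to class: of the 87 classes computed alike, the third whose median reaction energies are the most downhill (-107.9 kcal/mol to -31.5 kcal/mol) has its classes' saddle points at a median of 27%, the middle third 39%, the third at the uphill end (-9.5 kcal/mol to +39.7 kcal/mol) 51%; this step's class, at -52.6 kcal/mol, is of the first third; for related steps textbooks know this direction, the more downhill the earlier the saddle point, as the Hammond postulate. Eight of ten or more of the steps of this step's class keep within 5 points of its median; allow for as much on a next step of the class; less far the more downhill that next step is.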